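Which bonds change in the step `C[C:7]#[N+:1][N-:2]/[C:5](C)=[C:8](/C1OCCO1)[CH3:9]>>C/[CH:7]=[N:1]/[N:2]=[C:5](/C)[C:8](C1OCCO1)=[CH2:9]`, and what stands on each side of it? H9-C7 has to be made and H9-C9 has to be broken. The step drawn here, read from left to right, is a [1,6] shift of hydrogen from a methyl group, cis to the dipole on the far carbon of the vinyl group, to the nitrile carbon of an N-vinyl nitrile imine, giving an azine. This shift is one of two rival steps of this nitrile imine, and this calculation does not show it to beat the other, ring closure to a 4H-pyrazole.

The reactant is a neutral molecule with separated formal charges. C7 bears a methyl group and is triply bonded to N1, which carries the positive charge; N2 carries the negative charge and is bonded to C5. C5 bears a second methyl group and is double-bonded to C8. C8 bears C9, a methyl group as drawn, and a five-membered ring with two oxygen atoms, attached through the ring carbon that lies between them. H9 is one of the three hydrogens on C9. H9 passes from C9 to C7, which leaves C9 a methylene end with two hydrogens and gives C7 one hydrogen beside its methyl group. In the product, the azine, the chain runs C7, N1, N2, C5 and carries no formal charges. N1-C7 is drawn double there, where the reactant has it triple. C5-N2 rises to a double bond, C8-C5 drops to a single bond, and C9-C8 rises to a double bond.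

The energies are electronic, in the gas phase; the two levels differ in how the energy is computed, not in the structures: the geometries are those of B3LYP-D3(BJ)/def2-SVP; by reaction energy is meant the difference between the reactant and the product, each at its lowest located minimum. At B3LYP-D3(BJ)/def2-SVP this step's reaction energy is -20.8 kcal/mol; at B3LYP-D3(BJ)/def2-TZVP it is -22.2 kcal/mol: a shift of -1.4 kcal/mol. For this class (99 counted steps), the median shift is -1.4 kcal/mol and eight of ten fall between -1.9 kcal/mol and -0.7 kcal/mol; this step is among those counted and lies inside that span. For a further step in this class, its reaction energy at B3LYP-D3(BJ)/def2-SVP less 1.4 kcal/mol stands for the one at B3LYP-D3(BJ)/def2-TZVP, give or take 0.7 kcal/mol, that span's farthest reach from its median; what the margin covers is the shift's spread among the counted steps, not the error of either level. On this step -20.8 kcal/mol less 1.4 kcal/mol gives -22.2 kcal/mol, which is the value computed at B3LYP-D3(BJ)/def2-TZVP to the tenth; without the median shift the two values lie 1.4 kcal/mol apart.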